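Question: how high is the barrier of this step, and how far does the number differ from one level of theory to another on one set of optimised structures?

In the drawn reaction `[CH:2]#[N+:6][NH-:3].Brc1ccc([C:5]#[CH:9])cc1>>Brc1ccc(-[c:5]2[cH:2][n:6][nH:3][cH:9]2)cc1`, C2 carries one hydrogen and is triply bonded to N6, which bears the positive formal charge. N6 is joined to N3, which carries one hydrogen and the negative formal charge. On the alkyne, C9 is the terminal carbon with its hydrogen, and C5 bears a benzene ring with bromine para to the alkyne. The step drawn here, read from left to right, is a 1,3-dipolar cycloaddition of a nitrile imine to an alkyne. Two bonds form, C2-C5 and N3-C9, and a five-membered ring closes in the product. That ring has the bromine-bearing benzene ring on C5 and a hydrogen on N3. At the saddle point the reacting atoms form a ring of five atoms.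

The saddle point and the minima on both sides were optimised at B3LYP-D3(BJ)/def2-SVP, and every other level here is a single point on those structures. What barrier and what reaction energy does each level give, and what is the shift against the level of the optimisation?

Here the level is B3LYP-D3(BJ)/def2-SVP in the gas phase, energies are told in electronic energy and a barrier is measured from the separated molecules, save where something else is named. For the climb from the two molecules to the saddle point, the calculation finds a barrier that comes to 7.0 kcal/mol in electronic energy above the separated molecules at B3LYP-D3(BJ)/def2-SVP in the gas phase. The step as a whole carries a reaction energy that comes to -109.3 kcal/mol in electronic energy between the separate, relaxed molecules of the two sides at B3LYP-D3(BJ)/def2-SVP in the gas phase.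

What does a change of basis set give? The calculation arrives at a barrier that comes to 5.6 kcal/mol in electronic energy above the separated molecules at B3LYP-D3(BJ)/6-31G(d)//B3LYP-D3(BJ)/def2-SVP in the gas phase. For the whole step there is a reaction energy that comes to -110.0 kcal/mol in electronic energy between the separate, relaxed molecules of the two sides at B3LYP-D3(BJ)/6-31G(d)//B3LYP-D3(BJ)/def2-SVP in the gas phase. Set against B3LYP-D3(BJ)/def2-SVP, B3LYP-D3(BJ)/6-31G(d)//B3LYP-D3(BJ)/def2-SVP lowers the barrier, counted from the separated molecules, by 1.4 kcal/mol; both barriers are in electronic energy in the gas phase.

Which values come with B3LYP/6-31G(d)? The step now has a barrier that comes to 10.8 kcal/mol in electronic energy above the separated molecules at B3LYP/6-31G(d)//B3LYP-D3(BJ)/def2-SVP in the gas phase. Its two sides are separated by a reaction energy that comes to -104.8 kcal/mol in electronic energy between the separate, relaxed molecules of the two sides at B3LYP/6-31G(d)//B3LYP-D3(BJ)/def2-SVP in the gas phase. Set against B3LYP-D3(BJ)/def2-SVP, B3LYP/6-31G(d)//B3LYP-D3(BJ)/def2-SVP raises the barrier, counted from the separated molecules, by 3.8 kcal/mol; both barriers are in electronic energy in the gas phase.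

Now another functional, PBE0-D3(BJ)/def2-SVP, on the basis set of the optimisation. The saddle point stands at a barrier that comes to 6.2 kcal/mol in electronic energy above the separated molecules at PBE0-D3(BJ)/def2-SVP//B3LYP-D3(BJ)/def2-SVP in the gas phase. The step as a whole comes with a reaction energy that comes to -120.5 kcal/mol in electronic energy between the separate, relaxed molecules of the two sides at PBE0-D3(BJ)/def2-SVP//B3LYP-D3(BJ)/def2-SVP in the gas phase. Set against B3LYP-D3(BJ)/def2-SVP, PBE0-D3(BJ)/def2-SVP//B3LYP-D3(BJ)/def2-SVP moves the barrier, counted from the separated molecules, by 0.8 kcal/mol: the two values count as about the same; both barriers are in electronic energy in the gas phase.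

And with PBE0-D3(BJ)/def2-TZVP, where the basis set changes? This single point yields a barrier that comes to 7.8 kcal/mol in electronic energy above the separated molecules at PBE0-D3(BJ)/def2-TZVP//B3LYP-D3(BJ)/def2-SVP in the gas phase. For the whole step it yields a reaction energy that comes to -113.7 kcal/mol in electronic energy between the separate, relaxed molecules of the two sides at PBE0-D3(BJ)/def2-TZVP//B3LYP-D3(BJ)/def2-SVP in the gas phase. Set against B3LYP-D3(BJ)/def2-SVP, PBE0-D3(BJ)/def2-TZVP//B3LYP-D3(BJ)/def2-SVP moves the barrier, counted from the separated molecules, by 0.8 kcal/mol: the two values count as about the same; both barriers are in electronic energy in the gas phase.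

The remaining level is ωB97M-V/def2-TZVP. The calculation has a barrier that comes to 9.6 kcal/mol in electronic energy above the separated molecules at ωB97M-V/def2-TZVP//B3LYP-D3(BJ)/def2-SVP in the gas phase. Across the whole step stands a reaction energy that comes to -110.6 kcal/mol in electronic energy between the separate, relaxed molecules of the two sides at ωB97M-V/def2-TZVP//B3LYP-D3(BJ)/def2-SVP in the gas phase. Set against B3LYP-D3(BJ)/def2-SVP, ωB97M-V/def2-TZVP//B3LYP-D3(BJ)/def2-SVP raises the barrier, counted from the separated molecules, by 2.6 kcal/mol; both barriers are in electronic energy in the gas phase.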